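Question: for the cycloaddition of the ylide `C=[NH+][CH2-]` with the alkene `C=CC(C)(C)C`, how high are the barriers of the two paths to the five-membered ring, and what do their transition states look like?

In the labelled ylide `[CH2:9]=[NH+:5][CH2-:1]`, the two carbon ends C1 and C9 carry two hydrogens each, and the nitrogen N5 between them carries one hydrogen. The drawing puts a formal plus charge on N5 and a formal minus charge on C1. In the labelled alkene `CC(C)(C)[CH:4]=[CH2:7]`, C4 carries one hydrogen and the tert-butyl group, and C7 is a methylene end with two hydrogens. The tert-butyl group on C4 is the one substituent in the whole pair.

The reaction as drawn is `[CH2:9]=[NH+:5][CH2-:1].CC(C)(C)[CH:4]=[CH2:7]>>CC(C)(C)[C@H:4]1[CH2:1][NH:5][CH2:9][CH2:7]1`. Two bonds form: C9-C7 and C1-C4. In the same step C9-N5 drops to a single bond, and C7-C4 drops to a single bond. The new ring holds five atoms: C4, C1, N5, C9 and C7. In the product N5 carries one hydrogen and no formal charge, and the tert-butyl group stays on C4, now a stereocentre.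

On both paths C1 pairs with C4 and C9 pairs with C7. The paths therefore differ by name: path 1 is the endo path, with the product `CC(C)(C)[C@@H:4]1[CH2:7][CH2:9][NH:5][CH2:1]1`, and path 2 is the exo path, with the product `CC(C)(C)[C@H:4]1[CH2:7][CH2:9][NH:5][CH2:1]1`. The two products as drawn are mirror images, but the drawn configuration at C4 is arbitrary: each path gives both enantiomers.

The forecaster reasoned that the tert-butyl group would matter mostly through space. The forecaster argued that the ylide would have nothing to reach out to an endo substituent. The forecaster reasoned that a repulsion would remain in the endo form between the methyls of the tert-butyl group and the hydrogens on C1 and on the nitrogen. The forecaster expected that the exo arrangement would be relaxed and that path 2 would have the lower barrier.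

Unless the sentence names something else, read every energy as electronic energy at ωB97M-V/def2-TZVP on geometries from B3LYP-D3(BJ)/def2-SVP in the gas phase and every barrier as measured from the separated molecules. On the barrier heights, the blind forecast that path 2 would have the lower barrier does not hold: the barrier in electronic energy above the separated molecules at ωB97M-V/def2-TZVP//B3LYP-D3(BJ)/def2-SVP in the gas phase on path 2, 2.4 kcal/mol, and that on path 1, 2.1 kcal/mol, are about the same.

At both transition states the reacting atoms form a ring of five atoms, endo on path 1 and exo on path 2. Bond orders are Wiberg bond orders in the IAO basis, at B3LYP-D3(BJ)/def2-SVP. Take the two forming bonds on path 1: C1-C4 at the transition state of path 1, 2.54 Å, is longer than C9-C7, 2.47 Å. As for their progress, at the transition state of path 1, C9-C7 and C1-C4 are about equally far along. Turning to path 2, C1-C4 at the transition state of path 2, 2.56 Å, is longer than C9-C7, 2.45 Å. Progress along the same pair of bonds gives this result: C9-C7 and C1-C4 are about equally far along at the transition state of path 2. For the position on the reaction path, the transition state is early in both paths. Set side by side, the two paths are about the same in the C9-C7 distance, the C1-C4 distance, the mean share of their change in bond order that the two forming bonds have made and the synchronicity, all at the transition state.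

The gap between the two barriers comes next: the barrier in electronic energy above the separated molecules at ωB97M-V/def2-TZVP//B3LYP-D3(BJ)/def2-SVP in the gas phase of path 1 and that of path 2 lie 0.3 kcal/mol apart, which counts as about the same. For the answer to the question, path 1 and path 2 lie too close to name a winner. For the overall change from the two molecules to the ring, the reaction energy in electronic energy between the separate, relaxed molecules of the two sides at ωB97M-V/def2-TZVP//B3LYP-D3(BJ)/def2-SVP in the gas phase on path 2, -72.1 kcal/mol, and that on path 1, -72.1 kcal/mol, are about the same. One more comparison of the two barriers closes the answer: the barrier in electronic energy above the separated molecules at B3LYP-D3(BJ)/def2-SVP in the gas phase on path 2, 0.0 kcal/mol, and that on path 1, -0.4 kcal/mol, are about the same.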